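`CC(N(C)C)[CH2:3][CH2:7][NH2:2]`

C7 carries the primary amino group through N2, along with two hydrogens, one of them H7. Its neighbour C3 is a methylene carbon, and beyond C3 stands a carbon that bears a methyl group and a dimethylamino group. The reaction as drawn is `CC(N(C)C)[CH2:3][CH2:7][NH2:2]>>[NH2+:2]=[CH-:7].CC(N(C)C)[CH3:3]`. The steps of one class all share one pattern of changing bonds between the same elements; in this step a carbon-hydrogen bond forms, a carbon-carbon bond breaks, a carbon-hydrogen bond breaks and a carbon-nitrogen single bond becomes a double bond; the members are steps that start from one molecule, taken from two public data sets and computed anew. Membership goes by the changing bonds and by which of them share an atom, not by what else the molecule bears; the largest member has 10 non-hydrogen atoms.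

Which atoms do these changes fall on? C3-C7 breaks, and the one molecule becomes two. C7-H7 breaks as well, and H7 passes to C3 through the new bond C3-H7. C7-N2 rises to a double bond. At the saddle point C3, C7 and H7 form a three-membered ring, and N2 lies outside it.

What is new in the products? One of them is `[CH-:7]=[NH2+:2]`: C7 bears a single hydrogen and a formal negative charge, and N2 bears two hydrogens and a formal positive charge. The other is `CC([CH3:3])N(C)C`, in which C3 has become a methyl group that holds the former H7.

Barriers from the minimum at the reactant end of the path, in electronic energy, in the gas phase, on geometries optimised at B3LYP-D3(BJ)/def2-SVP. 75.6 kcal/mol at B3LYP-D3(BJ)/def2-SVP, 82.6 kcal/mol at ωB97M-V/def2-TZVP: this step's barrier moves by +7.0 kcal/mol between the two. Of its class 94 steps are computed alike: for them that move has a median of +5.3 kcal/mol, and eight of ten lie between +0.8 kcal/mol and +9.3 kcal/mol: this step lies inside that span. For a next step computed alike expect the barrier at ωB97M-V/def2-TZVP within 4.5 kcal/mol of its barrier at B3LYP-D3(BJ)/def2-SVP plus the class's median: it held in eight of ten or more of these steps. If nothing is added, this step's barrier at B3LYP-D3(BJ)/def2-SVP is 7.0 kcal/mol off the one at ωB97M-V/def2-TZVP; with the median added the sum reads 80.9 kcal/mol and misses by 1.7 kcal/mol: within the allowance. This step is one of the 94 steps counted.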